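Could you take me through what happens to a barrier on the way from electronic energy to free energy, with two reactions side by side?

The first reaction starts from `C=[C:9]([OH:1])[CH:11](N)[C:5](C)=O`, and the second reaction starts from `O=[C:8]=[O:10]` and `N#[C:2][CH:7]=O`.

Take the first starting structure atom by atom. It is one open chain of carbons, with no ring anywhere. A methylene end is double-bonded to C9. C9 also carries a hydroxyl group, with O1 as its oxygen, and that end of the molecule is an enol. C11 is the next carbon along the chain, and it bears an amino group and one hydrogen. C5 is joined to C11 and is a ketone carbon, with a double-bonded oxygen and a methyl group.

The second reaction brings in two small molecules. One is carbon dioxide, in which C8 is bonded to two oxygens by double bonds, O10 being one of them. The other has a cyano group, whose carbon is C2, joined directly to C7. C7 is the carbon of a formyl group, with one hydrogen and one double-bonded oxygen.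

Now look at what changes. The first reaction ends in `C=[C:9]=[CH:11]N` and `C[C:5](=O)[OH:1]`. C5-O1 forms: the hydroxyl oxygen moves across to the ketone carbon. C9-O1 breaks, and O1 keeps its hydrogen. C11-C5 breaks too, and the chain comes apart between those two carbons. C11-C9 rises to a double bond. The reacting atoms O1, C9, C11 and C5 form a ring of four atoms at the transition state. The methyl group and C5 now belong to acetic acid, a carboxylic acid in which O1 is the hydroxyl oxygen. The other fragment is a chain of three carbons with two adjacent double bonds, one from the methylene end to C9 and one from C9 to C11, and the amino group is still on C11. One molecule has become two; one bond has formed and two have broken.

The second reaction ends in `N#[C:2][C:8](=O)[O:10][CH:7]=O`, a single molecule. C8-C2 forms, which puts the cyano group on the carbon that came from carbon dioxide. C7-O10 forms, which ties the formyl carbon to O10. C7-C2 breaks, and the cyano group leaves the formyl carbon. C8-O10 drops to a single bond. The reacting atoms C8, O10, C7 and C2 form a ring of four atoms at the transition state. In the product O10 links two carbonyl carbons, C8 and C7, in an anhydride; C8 carries the cyano group and C7 keeps its hydrogen. Seen whole, the carbon dioxide has slipped into the bond that joined the cyano group to the formyl carbon. Two molecules have become one; two bonds have formed and one has broken.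

Now hold the two drawings next to each other. Both have a ring of four reacting atoms, and each ring is made of three carbons and one oxygen. In both, an oxygen gets a new partner at a carbon while a carbon-carbon bond is lost. The details part ways from there. The first reaction trades one carbon-oxygen bond for another, with the oxygen moving from one carbon to a different one. Carbon dioxide's O10 stays on C8 and takes on C7 in addition. Nitrogen sits in an amino group in the first reaction and in a cyano group in the second, and its bonds stay out of the changes in both. The one reaction pulls a chain apart, and the other builds a chain up.

For the comparison ahead, note that the second reaction starts from two molecules, the first reaction from one; in neither is a hydrogen among the atoms whose bonds form or break.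

The level is ωB97M-V/def2-TZVP on geometries from B3LYP-D3(BJ)/def2-SVP in the gas phase throughout; the first reaction's barriers are counted from the minimum at the reactant end of the path, the second's from the separated molecules. Temperature 298.15 K; zero-point and thermal terms from a frequency calculation at B3LYP-D3(BJ)/def2-SVP.

The first reaction's barrier in kcal/mol: electronic energy 76.2; with zero-point energy 72.6; enthalpy 72.7; free energy (harmonic, 1 atm) 72.9; free energy (low modes after Grimme, 1 M) 72.7.

The second reaction's barrier in kcal/mol: electronic energy 61.9; with zero-point energy 61.8; enthalpy 61.2; free energy (harmonic, 1 atm) 71.5; free energy (low modes after Grimme, 1 M) 69.8.

Moving the standard state from 1 atm to 1 M lowers the free-energy barrier by 1.9 kcal/mol at 298.15 K (RT ln 24.46) where two molecules become one saddle point, as in the second reaction, and leaves it as it is where one species goes in, as in the first reaction. Apart from the standard state, the last step moves the first reaction's barrier by about -0.2 and the second's by about +0.1 kcal/mol: the low modes' treatment after Grimme.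

Set the enol with its ketone carbon beside carbon dioxide and the cyano compound, and the calculation finds that the first reaction's barrier is the higher in both: by 14.3 kcal/mol in electronic energy and by 2.9 kcal/mol in free energy (low modes after Grimme, 1 M), a gap narrower by 11.4 kcal/mol.

One chain comes apart into two molecules on one side, and two small molecules become one anhydride on the other.

Counted as the first reaction's barrier less the second's, the gap goes from +14.3 kcal/mol in electronic energy to +2.9 kcal/mol in free energy (low modes after Grimme, 1 M); of this change by -11.4 kcal/mol, zero-point energy gives -3.5, the step to enthalpy +0.7, the step to free energy -10.1 and the last step +1.5 kcal/mol.

Of the four steps the step to free energy moves the gap most; the parts of the step to free energy and of the last step have opposite signs.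

Return to the enol on one side and the carbon dioxide pair on the other: going from enthalpy to free energy (harmonic, 1 atm) moves the second reaction's barrier by +10.3 and the first reaction's by +0.2 kcal/mol: the second reaction's step is the higher by 10.1 kcal/mol.

The enol goes in alone and is still one structure at its saddle point.

Of the first reaction's step of +0.2 kcal/mol from enthalpy to free energy (harmonic, 1 atm), translation gives 0.0, rotation 0.0, the vibrations +0.2 kcal/mol.

Carbon dioxide and the cyano compound go in apart and are one structure at their saddle point.

Of the second reaction's step of +10.3 kcal/mol from enthalpy to free energy (harmonic, 1 atm), translation gives +10.6, rotation +2.5, the vibrations -2.8 kcal/mol.

Lay the two starting points next to each other, and translation and rotation, the motion of whole molecules, move the second reaction's barrier by +13.1 and the first reaction's by 0.0 kcal/mol: in the second reaction the vibrations give back a part of what the lost motion costs.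

Here the pair that joins stands against the enol that splits, and the step from enthalpy to free energy is the higher for the reaction from two molecules, as in 100 of 100 pairs of this kind.

Two molecules that move and turn freely become one structure at the saddle point; motions of whole molecules become vibrations, entropy is lost, and at 298.15 K that loss raises the free-energy barrier.

Taking each drawn reaction on its own again, the splitting enol and then the joining pair, the largest single step in size is the step from electronic energy to electronic energy with zero-point energy in the first reaction, -3.6 kcal/mol, and the step from enthalpy to free energy (harmonic, 1 atm) in the second, +10.3 kcal/mol.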